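Study notes, starting from the drawing: `C[N+:6](=[CH2:5])[CH-:1]/[CH:3]=[C:8](/c1ccc(C#N)cc1)[CH3:9]>>C[N:6]([CH3:5])/[CH:1]=[CH:3]\[C:8](c1ccc(C#N)cc1)=[CH2:9]`. On the left, N6 bears a methyl group and carries the formal positive charge, with the methylene C5 drawn double to it. Next to N6 stands C1, with the formal negative charge. C1 is joined to C3, and C3 is drawn double to C8. C8 bears an aryl ring with a cyano group on it, and also the methyl carbon C9, which holds H9. Counting along the chain from C9 through C8, C3, C1 and N6 to C5 gives six atoms.

Comparing the two sides, H9-C9 breaks and H9-C5 forms. C9-C8 and C3-C1 each rise to a double bond, while C8-C3 and N6-C5 each drop to a single bond. The right side carries no formal charges, and C5 is now a second methyl group on N6. The step drawn here, read from left to right, is a [1,6] shift of hydrogen from a methyl group, cis to the dipole on the far carbon of the vinyl group, to the methylene end of a vinyl azomethine ylide, giving an N-methyl-1-aminodiene.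

The saddle point and the minima on both sides were optimised at B3LYP-D3(BJ)/def2-SVP, and each other level here is a single point on those geometries. How high is the barrier for this hydrogen shift? How far does that number differ from level to level? And what energy separates the two ends of the step?

Unless something else is named, barriers are counted from the reactant at its lowest located minimum and given in electronic energy, in the gas phase, at B3LYP-D3(BJ)/def2-SVP. For the geometry's own level, the calculation gives a barrier that comes to 6.9 kcal/mol in electronic energy above the reactant at its lowest located minimum at B3LYP-D3(BJ)/def2-SVP in the gas phase. The first single point yields a barrier that comes to 8.6 kcal/mol in electronic energy above the reactant at its lowest located minimum at B3LYP/def2-SVP//B3LYP-D3(BJ)/def2-SVP in the gas phase. Next on the list is a barrier that comes to 6.8 kcal/mol in electronic energy above the reactant at its lowest located minimum at PBE0-D3(BJ)/def2-TZVP//B3LYP-D3(BJ)/def2-SVP in the gas phase. The two basis sets of one functional come as a pair, starting with a barrier that comes to 6.1 kcal/mol in electronic energy above the reactant at its lowest located minimum at M06-2X/6-31G(d)//B3LYP-D3(BJ)/def2-SVP in the gas phase. Its partner has a barrier that comes to 7.2 kcal/mol in electronic energy above the reactant at its lowest located minimum at M06-2X/6-311+G(d,p)//B3LYP-D3(BJ)/def2-SVP in the gas phase. The last single point puts down a barrier that comes to 5.4 kcal/mol in electronic energy above the reactant at its lowest located minimum at ωB97X-D/6-311+G(d,p)//B3LYP-D3(BJ)/def2-SVP in the gas phase.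

Now the two ends of the step, in the same order of levels. The geometry's own level has a -16.9 kcal/mol reaction energy in electronic energy between the reactant and the product, each at its lowest located minimum at B3LYP-D3(BJ)/def2-SVP in the gas phase. The first single point comes out with a -13.5 kcal/mol reaction energy in electronic energy between the reactant and the product, each at its lowest located minimum at B3LYP/def2-SVP//B3LYP-D3(BJ)/def2-SVP in the gas phase. Then there is a -16.3 kcal/mol reaction energy in electronic energy between the reactant and the product, each at its lowest located minimum at PBE0-D3(BJ)/def2-TZVP//B3LYP-D3(BJ)/def2-SVP in the gas phase. The pair gives a -22.5 kcal/mol reaction energy in electronic energy between the reactant and the product, each at its lowest located minimum at M06-2X/6-31G(d)//B3LYP-D3(BJ)/def2-SVP in the gas phase. Its second member has a -22.4 kcal/mol reaction energy in electronic energy between the reactant and the product, each at its lowest located minimum at M06-2X/6-311+G(d,p)//B3LYP-D3(BJ)/def2-SVP in the gas phase. The list closes with a -23.7 kcal/mol reaction energy in electronic energy between the reactant and the product, each at its lowest located minimum at ωB97X-D/6-311+G(d,p)//B3LYP-D3(BJ)/def2-SVP in the gas phase.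

Back to the barrier, this time as shifts against the geometry's own level. To begin, from B3LYP-D3(BJ)/def2-SVP to B3LYP/def2-SVP//B3LYP-D3(BJ)/def2-SVP the barrier, counted from the reactant at its lowest located minimum, rises by 1.7 kcal/mol; both barriers are in electronic energy in the gas phase. Next, from B3LYP-D3(BJ)/def2-SVP to PBE0-D3(BJ)/def2-TZVP//B3LYP-D3(BJ)/def2-SVP the barrier, counted from the reactant at its lowest located minimum, moves by 0.1 kcal/mol: the two values count as about the same; both barriers are in electronic energy in the gas phase. For the pair, from B3LYP-D3(BJ)/def2-SVP to M06-2X/6-31G(d)//B3LYP-D3(BJ)/def2-SVP the barrier, counted from the reactant at its lowest located minimum, moves by 0.8 kcal/mol: the two values count as about the same; both barriers are in electronic energy in the gas phase. Its partner is the same kind of case: from B3LYP-D3(BJ)/def2-SVP to M06-2X/6-311+G(d,p)//B3LYP-D3(BJ)/def2-SVP the barrier, counted from the reactant at its lowest located minimum, moves by 0.3 kcal/mol: the two values count as about the same; both barriers are in electronic energy in the gas phase. Finally, from B3LYP-D3(BJ)/def2-SVP to ωB97X-D/6-311+G(d,p)//B3LYP-D3(BJ)/def2-SVP the barrier, counted from the reactant at its lowest located minimum, falls by 1.5 kcal/mol; both barriers are in electronic energy in the gas phase.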